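`C[C:8](=[CH2:9])[C:5](F)=[CH2:2].COCC[CH:4]=[O:1]`

Fluorine sits on C5 of the diene `[CH2:9]=[C:8](C)[C:5](=[CH2:2])F` and a methyl group on C8; C5 is bonded to the methylene end C2, and C8 to the methylene end C9. In `COCC[CH:4]=[O:1]`, the carbonyl carbon C4 bears a hydrogen and a methoxyethyl chain, and O1 is its carbonyl oxygen. The step, with labels on the reacting atoms, is `C[C:8](=[CH2:9])[C:5](F)=[CH2:2].COCC[CH:4]=[O:1]>>COCC[C@H:4]1[CH2:2][C:5](F)=[C:8](C)[CH2:9][O:1]1`. As drawn, from left to right, this step is a hetero-Diels-Alder reaction of a diene with a heterodienophile. Read off the drawing, C2-C4 and C9-O1 are the two new bonds. The product `COCC[C@H:4]1[CH2:2][C:5](F)=[C:8](C)[CH2:9][O:1]1` has a six-membered ring of O1, C4, C2, C5, C8 and C9. C5-C8 rises to a double bond, and C2-C5, C8-C9 and C4-O1 each drop to a single bond.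

At the saddle point the reacting atoms form a ring of six atoms, and the shape is endo. Its geometry and those of the minima on both sides were optimised at B3LYP-D3(BJ)/def2-SVP in the gas phase; each other level here is a single point on those geometries. How high is the barrier at the geometry's own level? How high is it at each single-point level, and what reaction energy comes with each?

Unless the sentence names something else, read every energy as electronic energy at B3LYP-D3(BJ)/def2-SVP in the gas phase and every barrier as measured from the separated molecules. The calculation assigns the step a barrier that comes to 21.1 kcal/mol above the separated molecules, in electronic energy at B3LYP-D3(BJ)/def2-SVP in the gas phase. The first single point yields a barrier that comes to 27.8 kcal/mol above the separated molecules, in electronic energy at B3LYP/6-31G(d)//B3LYP-D3(BJ)/def2-SVP in the gas phase. The second single point yields a barrier that comes to 27.3 kcal/mol above the separated molecules, in electronic energy at M06-2X/def2-TZVP//B3LYP-D3(BJ)/def2-SVP in the gas phase.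

Now the reaction energies. For the step as drawn, the optimised minima have a reaction energy of -27.7 kcal/mol between the separate, relaxed molecules of the two sides, in electronic energy at B3LYP-D3(BJ)/def2-SVP in the gas phase. The first single point brings a reaction energy of -21.4 kcal/mol between the separate, relaxed molecules of the two sides, in electronic energy at B3LYP/6-31G(d)//B3LYP-D3(BJ)/def2-SVP in the gas phase. The second brings a reaction energy of -27.8 kcal/mol between the separate, relaxed molecules of the two sides, in electronic energy at M06-2X/def2-TZVP//B3LYP-D3(BJ)/def2-SVP in the gas phase.

How large is the shift in the barrier from the geometry's own level to each single point? From B3LYP-D3(BJ)/def2-SVP to B3LYP/6-31G(d)//B3LYP-D3(BJ)/def2-SVP the barrier, counted from the separated molecules, rises by 6.7 kcal/mol; both barriers are in electronic energy in the gas phase. For the second single point, from B3LYP-D3(BJ)/def2-SVP to M06-2X/def2-TZVP//B3LYP-D3(BJ)/def2-SVP the barrier, counted from the separated molecules, rises by 6.2 kcal/mol; both barriers are in electronic energy in the gas phase.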